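I start with what is drawn. The reactant is `[H]/N=C(/C)[C:4](=O)[C:6]#[N:1]`. C4 is a carbonyl carbon. It carries its oxygen, the cyano group through C6, and on the other side an imine carbon that bears a methyl group and an N-H nitrogen. C6 is triply bonded to N1, and N1 is the open end of the molecule.

Now the product, `[H]/N=C(/C)[C:4](=O)[N+:1]#[C-:6]`. The imine side is unchanged. The carbonyl is unchanged. What differs is which end of the two-atom unit holds on to C4. In the product N1 is bonded to C4 and has a formal positive charge, and C6 is terminal with a formal negative charge. I write the labelled step down to keep the atoms straight: `[H]/N=C(/C)[C:4](=O)[C:6]#[N:1]>>[H]/N=C(/C)[C:4](=O)[N+:1]#[C-:6]`.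

I commit to the bond list. C4-N1 forms. C4-C6 breaks. That is one bond made and one bond lost, both at the same carbonyl carbon. The two-atom unit has to turn round while staying near C4. At the saddle point the reacting atoms C4, C6 and N1 form a ring of three atoms.

Before any energy I fix the convention: the level is B3LYP-D3(BJ)/def2-SVP in the gas phase and the energies are given in electronic energy, unless something else is named; a barrier is counted from the minimum at the reactant end of the path. The saddle point and the minima on both sides were optimised there, and every other level is a single point on those geometries.

What do I want to know? How high is the climb at the geometry's own level? What does each of the other levels give for the same saddle point? By how much does each differ from the geometry's own level, and which way?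

Barriers come next, one level after another. For this turn of the cyano group, the barrier in electronic energy above the minimum at the reactant end of the path in the gas phase, always with the saddle point and the minima on both sides as optimised at B3LYP-D3(BJ)/def2-SVP, comes to 46.6 kcal/mol at B3LYP-D3(BJ)/def2-SVP, 46.9 kcal/mol at B3LYP/def2-SVP, 42.2 kcal/mol at M06-2X/def2-TZVP and 41.5 kcal/mol at ωB97M-V/def2-TZVP.

Next, the reaction energies, in the same order. At the geometry's own level the calculation yields a reaction energy in electronic energy between the minima at the two ends of the path at B3LYP-D3(BJ)/def2-SVP in the gas phase that comes to 11.6 kcal/mol. With the dispersion term left out I get a reaction energy in electronic energy between the minima at the two ends of the path at B3LYP/def2-SVP//B3LYP-D3(BJ)/def2-SVP in the gas phase that comes to 11.9 kcal/mol. The third level supplies a reaction energy in electronic energy between the minima at the two ends of the path at M06-2X/def2-TZVP//B3LYP-D3(BJ)/def2-SVP in the gas phase that comes to 10.7 kcal/mol. The fourth supplies a reaction energy in electronic energy between the minima at the two ends of the path at ωB97M-V/def2-TZVP//B3LYP-D3(BJ)/def2-SVP in the gas phase that comes to 11.1 kcal/mol.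

Now the shifts of the barrier against the geometry's own level. I take the dispersion term by itself: at B3LYP-D3(BJ)/def2-SVP, in electronic energy, the D3(BJ) dispersion term moves the barrier, counted from the minimum at the reactant end of the path, by 0.3 kcal/mol, which counts as about the same. Then the third level: going from B3LYP-D3(BJ)/def2-SVP to M06-2X/def2-TZVP//B3LYP-D3(BJ)/def2-SVP, in electronic energy in the gas phase, lowers the barrier, counted from the minimum at the reactant end of the path, by 4.4 kcal/mol. Then the fourth: going from B3LYP-D3(BJ)/def2-SVP to ωB97M-V/def2-TZVP//B3LYP-D3(BJ)/def2-SVP, in electronic energy in the gas phase, lowers the barrier, counted from the minimum at the reactant end of the path, by 5.1 kcal/mol.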